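The partners are the nitrone `C/[N+:3]([O-:6])=[CH:8]/c1ccccc1Cl` and the alkyne `FC(F)(F)C[C:7]#[CH:5]`. In the nitrone, N3 bears a methyl group and a formal positive charge, O6 bears a formal negative charge, and C8 is joined to N3 by a double bond. C8 also carries one hydrogen and a benzene ring with a chlorine atom ortho to the point of attachment. In the alkyne, C5 carries one hydrogen, and C7 carries the trifluoroethyl group through its methylene end. The reacting termini are thus O6 and C8 on one side, and C5 and C7 on the other. Joining both pairs of ends gives a five-membered ring of N3, O6, C8 and the two alkyne carbons, and the alkyne can meet the nitrone in two orientations.

One orientation is drawn as `C/[N+:3]([O-:6])=[CH:8]/c1ccccc1Cl.FC(F)(F)C[C:7]#[CH:5]>>C[N:3]1[O:6][C:7](CC(F)(F)F)=[CH:5][C@H:8]1c1ccccc1Cl`. Here C8-C5 forms and O6-C7 forms, and the product `CN1OC(CC(F)(F)F)=C[C@H]1c1ccccc1Cl` has the trifluoroethyl group on the ring carbon bonded to oxygen. This is the substituted carbon at oxygen path. The other orientation is drawn as `C/[N+:3]([O-:6])=[CH:8]/c1ccccc1Cl.FC(F)(F)C[C:7]#[CH:5]>>C[N:3]1[O:6][CH:5]=[C:7](CC(F)(F)F)[C@@H:8]1c1ccccc1Cl`. Here C8-C7 forms and O6-C5 forms, and the product `C[N:3]1[O:6][CH:5]=[C:7](CC(F)(F)F)[C@@H:8]1c1ccccc1Cl` has the same group on the ring carbon bonded to C8, the atom that bears the aryl ring. This is the substituted carbon at carbon path. On both paths C8-N3 drops to a single bond, and the triple bond between C5 and C7 ends as the double bond of the ring.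

The forecaster reasoned that the trifluoroethyl group would withdraw electron density only inductively. It reasoned that the two alkyne carbons would then differ little electronically. The forecaster judged that the arrangement of the large groups should then decide the orientation. With C7 bonded to C8, the trifluoroethyl group and the aryl ring were expected on adjacent ring positions, and that closeness should cost energy. With C7 bonded to O6, the group was expected to sit beside the small oxygen and away from the aryl ring. Further, the forecaster thought that the inductive pull would put the slightly more positive alkyne carbon beside the nucleophilic oxygen. The forecaster expected that the substituted carbon at oxygen path would have the lower barrier, and the forecaster guessed a figure for the gap.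

Energies are given in electronic energy at ωB97M-V/def2-TZVP//B3LYP-D3(BJ)/def2-SVP in the gas phase and a barrier is counted from the separated molecules, unless something else is named. For the two barriers, the blind forecast that the substituted carbon at oxygen path would have the lower barrier holds: the barrier in electronic energy above the separated molecules at ωB97M-V/def2-TZVP//B3LYP-D3(BJ)/def2-SVP in the gas phase on the substituted carbon at oxygen path, 12.1 kcal/mol, is lower than that on the substituted carbon at carbon path, 13.5 kcal/mol. The blind forecast of 2.0 kcal/mol for the gap by which the substituted carbon at oxygen path would lie below the other, both barriers taken in electronic energy above the separated molecules at ωB97M-V/def2-TZVP//B3LYP-D3(BJ)/def2-SVP in the gas phase, came out 0.6 kcal/mol too large, which counts as a hit.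

The substituted carbon at oxygen path is favoured over the substituted carbon at carbon path, of the paths computed, and the barrier in electronic energy above the separated molecules at ωB97M-V/def2-TZVP//B3LYP-D3(BJ)/def2-SVP in the gas phase of the substituted carbon at oxygen path lies 1.4 kcal/mol below that of the substituted carbon at carbon path. The levels tried are divided on this verdict. The barrier in electronic energy above the separated molecules at B3LYP-D3(BJ)/def2-SVP in the gas phase on the substituted carbon at carbon path, 8.0 kcal/mol, and that on the substituted carbon at oxygen path, 8.4 kcal/mol, are about the same.

Next come the transition states themselves, where on each path the reacting atoms form a ring of five atoms. By bond order is meant the Wiberg bond order in the IAO basis, by charge the IAO charge, at B3LYP-D3(BJ)/def2-SVP. The transition state is early in both paths. The two paths are about the same in the mean share of their change in bond order that the two forming bonds have made, the charge on C8 and the synchronicity, all at the transition state. At the transition state of the substituted carbon at carbon path, O6-C5 and C8-C7 are about equally far along.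

The paths differ in the charges on the atoms that meet in the new bonds. At the oxygen terminus, the charge on O6 at the transition state of the substituted carbon at carbon path, -0.41 e, is more positive than that at the transition state of the substituted carbon at oxygen path, -0.44 e. The alkyne carbons are next. With C7 bound for O6, the calculation gives a charge of -0.25 e on C5 at the transition state of the substituted carbon at oxygen path beside a charge of 0.02 e on C7. With C7 bound for C8, the same two atoms carry a charge of -0.13 e on C5 at the transition state of the substituted carbon at carbon path and a charge of -0.11 e on C7.

Beyond the saddle points lie the two ring products, and the reaction energy in electronic energy between the separate, relaxed molecules of the two sides at ωB97M-V/def2-TZVP//B3LYP-D3(BJ)/def2-SVP in the gas phase on the substituted carbon at carbon path, -49.9 kcal/mol, and that on the substituted carbon at oxygen path, -50.5 kcal/mol, are about the same.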